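The ring of `C[C:2]1=[C:7](c2ccc([N+](=O)[O-])cc2)[CH2:4]O[CH2:9]1` has five members: an oxygen, its two methylene neighbours C4 and C9, and the doubly bonded pair C2 and C7. C4 is bonded to C7, which carries the nitrophenyl group. C9 is bonded to C2, which carries the methyl group. Each methylene carbon holds two hydrogens, and H4 on C4 and H9 on C9 are the ones that leave.

The step as drawn is `C[C:2]1=[C:7](c2ccc([N+](=O)[O-])cc2)[CH2:4]O[CH2:9]1>>C[c:2]1[c:7](-c2ccc([N+](=O)[O-])cc2)[cH:4]o[cH:9]1.[H][H]`. As drawn, from left to right, this step is a loss of dihydrogen from a five-membered ring (a 1,4-elimination across the ring). C4-H4 breaks, C9-H9 breaks, and H4-H9 forms between the two departing hydrogens. C4-C7 rises to a double bond, C2-C9 rises to a double bond, and C7-C2 drops to a single bond.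

How high is the saddle point of this step? Which kind of energy is meant by that height, and which point is its zero? The level is ωB97M-V/def2-TZVP//B3LYP-D3(BJ)/def2-SVP in the gas phase and the energies are given in electronic energy, unless something else is named; a barrier is counted from the reactant at its lowest located minimum. On that convention the saddle point stands at a barrier of 54.0 kcal/mol in electronic energy above the reactant at its lowest located minimum at ωB97M-V/def2-TZVP//B3LYP-D3(BJ)/def2-SVP in the gas phase.

What becomes of that number when the bare electronic energy gives way to the next kind? Zero-point energy comes in with a barrier of 49.4 kcal/mol in electronic energy with zero-point energy above the reactant at its lowest located minimum at ωB97M-V/def2-TZVP//B3LYP-D3(BJ)/def2-SVP in the gas phase. Enthalpy brings a barrier of 48.9 kcal/mol in enthalpy above the reactant at its lowest located minimum at ωB97M-V/def2-TZVP//B3LYP-D3(BJ)/def2-SVP in the gas phase.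

Free energy is the next question, and the treatment of its low modes comes with it. With harmonic modes the calculation arrives at a barrier of 50.0 kcal/mol in free energy (harmonic, 1 atm) above the reactant at its lowest located minimum at ωB97M-V/def2-TZVP//B3LYP-D3(BJ)/def2-SVP in the gas phase. The low modes after Grimme give a barrier of 49.9 kcal/mol in free energy (low modes after Grimme, 1 atm) above the reactant at its lowest located minimum at ωB97M-V/def2-TZVP//B3LYP-D3(BJ)/def2-SVP in the gas phase. Going from electronic energy to free energy (low modes after Grimme, 1 atm) at B3LYP-D3(BJ)/def2-SVP in the gas phase lowers the barrier, counted from the reactant at its lowest located minimum, by 4.1 kcal/mol.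

Which standard state applies to these free energies? A standard state is the fixed pressure or concentration at which each species is taken to stand when a free energy is quoted, and for dissolved species it is a concentration. The harmonic treatment then has a barrier of 50.0 kcal/mol in free energy (harmonic, 1 M) above the reactant at its lowest located minimum at ωB97M-V/def2-TZVP//B3LYP-D3(BJ)/def2-SVP in the gas phase. The treatment after Grimme has a barrier of 49.9 kcal/mol in free energy (low modes after Grimme, 1 M) above the reactant at its lowest located minimum at ωB97M-V/def2-TZVP//B3LYP-D3(BJ)/def2-SVP in the gas phase.

From where is the count taken? Up to here every figure has started from the zero named above. The reactant end of the path is a minimum of its own. The saddle point then stands at a barrier of 53.9 kcal/mol in electronic energy above the minimum at the reactant end of the path at ωB97M-V/def2-TZVP//B3LYP-D3(BJ)/def2-SVP in the gas phase.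

Where does the step lead?

The step has a 13.0 kcal/mol reaction energy in electronic energy between the minima at the two ends of the path at B3LYP-D3(BJ)/def2-SVP in the gas phase. The path shows a 14.4 kcal/mol reaction energy in electronic energy between the minima at the two ends of the path at ωB97M-V/def2-TZVP//B3LYP-D3(BJ)/def2-SVP in the gas phase.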